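What does this bicyclic molecule lose when it comes apart, and how high is the barrier to that?

Let us begin with the reaction as drawn, `N#Cc1cccc([C@:6]23O[C@H:1]([CH:2]=[CH:5]2)[C:9](C(F)(F)F)=[C:3]3C(F)(F)F)c1>>N#Cc1cccc(-[c:6]2o[cH:1][c:9](C(F)(F)F)[c:3]2C(F)(F)F)c1.[CH:5]#[CH:2]`, and with the groups that sit on its reacting atoms. The step drawn here, read from left to right, is a retro-Diels-Alder loss of an alkyne from a 7-oxanorbornadiene to a furan. C6 carries an aryl group, a benzene ring with a cyano group in the meta position to C6, and C6 has no hydrogen. C1, the other bridgehead, carries one hydrogen. C3 and C9 each carry a trifluoromethyl group, while C2 and C5 each carry one hydrogen.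

Three links join C6 and C1 in the reactant: the oxygen atom, the unit of C5 and C2 with a double bond between them, and the unit of C3 and C9, also with a double bond between them. C6 is bonded to C5 and to C3, and C1 is bonded to C2 and to C9.

Two bonds break in this step, C6-C5 and C1-C2. These are the two single bonds that tie the unit of C5 and C2 to the rest of the molecule, so that unit leaves as `[CH:5]#[CH:2]`. C2-C5 goes from the double bond of the reactant to the triple bond of the alkyne, and each of its carbons keeps its hydrogen. No two atoms that were apart become bonded here.

In the remaining fragment, C3-C9 drops to a single bond, C6-C3 rises to a double bond and C9-C1 rises to a double bond. The oxygen stays bonded to C6 and C1, and with C3 and C9 it makes up the new furan ring of `N#Cc1cccc(-c2occ(C(F)(F)F)c2C(F)(F)F)c1`, in which all four carbons keep their substituents.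

Electronic energies in the gas phase, barriers from the reactant at its lowest located minimum; both levels on geometries from B3LYP-D3(BJ)/def2-SVP. The barrier of this step: 35.5 kcal/mol at M06-2X/def2-TZVP; 40.0 kcal/mol at ωB97M-V/def2-TZVP; the move, +4.5 kcal/mol. Eight of ten of the 153 steps of its class computed alike show a move between +3.4 kcal/mol and +4.3 kcal/mol, with a median of +3.8 kcal/mol: this step lies over the upper end of that span. What to allow for on a next step of this class computed alike: 0.5 kcal/mol around the barrier at M06-2X/def2-TZVP with the class's median added, as in eight of ten or more of these steps. For this step the sum is 39.3 kcal/mol and the barrier at ωB97M-V/def2-TZVP 40.0 kcal/mol: 0.7 kcal/mol apart, outside the allowance.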